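`C[C:6](N[C:5](=O)[NH2:4])=[C:7](C)C`

Which bonds have to be made and broken among C5-C6, C7-N4, C5-N4 and C6-C7 in the step `C[C:6](N[C:5](=O)[NH2:4])=[C:7](C)C>>C[C:6]1([C:7](C)(C)[NH2:4])N[C:5]1=O`, and what barrier does that step have in two kinds of calculation?

The class of this step gathers steps that start from one molecule, drawn from two public data sets and recomputed alike, in each of which, as here, a carbon-carbon bond forms, a carbon-nitrogen bond forms, a carbon-nitrogen bond breaks and a carbon-carbon double bond becomes a single bond. For the class it counts which bonds change and which of them share an atom, nothing else in the molecule; no member has more than 10 non-hydrogen atoms.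

The reactant is a urea with one alkenyl substituent. C5 is its carbonyl carbon, and it carries the oxygen, the amino nitrogen N4 and an unlabelled nitrogen with one hydrogen, which links C5 to C6. N4 bears two hydrogens and is bonded to C5 alone. C6 is one end of the carbon-carbon double bond and bears a methyl group beside the linking nitrogen; C7, the other end, bears two methyl groups. Two bonds form, C5-C6 and C7-N4; C5-N4 breaks; and C6-C7 drops to a single bond. In the calculation, the saddle point of this step has C5, C6, C7 and N4 in a ring of four atoms. The product is an aziridinone: its new three-membered ring consists of C5, C6 and the linking nitrogen. C5 is now a ring carbonyl carbon, C6 is a saturated ring carbon bearing C7 as a substituent, and C7 bears the amino group of N4.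

Electronic energies in the gas phase, barriers from the minimum at the reactant end of the path; both levels on geometries from B3LYP-D3(BJ)/def2-SVP. The barrier of this step: 84.6 kcal/mol at B3LYP/def2-SVP; 84.1 kcal/mol at B3LYP-D3(BJ)/def2-SVP; the move, -0.5 kcal/mol. Eight of ten of the 182 steps of its class computed alike show a move between -1.8 kcal/mol and +0.2 kcal/mol, with a median of -0.7 kcal/mol: this step lies inside that span. Here the allowance outweighs the class's median move, -0.7 kcal/mol; for a next step of this class computed alike, add the class's median to its barrier at B3LYP/def2-SVP and allow 1.1 kcal/mol either way for the barrier at B3LYP-D3(BJ)/def2-SVP: in the class itself that held for eight of ten or more of the steps. If nothing is added, this step's barrier at B3LYP/def2-SVP is 0.5 kcal/mol off the one at B3LYP-D3(BJ)/def2-SVP; the class's median added gives a sum of 83.9 kcal/mol, 0.2 kcal/mol away: within the allowance. This step is itself among the 182 steps counted.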